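The groups can be read straight off the drawing of the step, `C[CH:8]=[CH2:2].C#C[C:9](C)([OH:5])[CH3:4]>>C#C[C:9](C)=[O:5].C[CH:8]([CH3:2])[CH3:4]`. Propene carries a methyl group and one hydrogen on C8, and its other alkene carbon, C2, is a plain methylene end with two hydrogens. The partner is a tertiary alcohol. Its central carbon C9 bears the hydroxyl group, O5 with H5 on it, along with an ethynyl group and two methyl groups, of which C4 is the one that takes part. The steps of its class are taken from two public data sets and computed anew: those in which the same pattern of bonds between the same elements forms, breaks and changes in order.

Neither reactant carries a charge, and neither has a ring as drawn. Two bonds form, two break and two change order. On the propene side, C8-C2 drops to a single bond, and each of its two carbons takes on a new partner. C2 receives the hydroxyl hydrogen: C2-H5 forms and H5-O5 breaks. C8 receives the methyl carbon from the alcohol: C8-C4 forms and C4-C9 breaks. C4 arrives at C8 as a methyl group, with its three hydrogens kept as drawn. On the alcohol side, the oxygen has given up its hydrogen and C9 has given up a methyl group, and C9-O5 rises to a double bond. The ethynyl group and the second methyl group on C9 take no part as drawn, and the same goes for the methyl group on C8. The reacting atoms form a ring of six atoms at the saddle point: C2, H5, O5, C9, C4 and C8. Out come a ketone, with O5 as its carbonyl oxygen on C9, and isobutane, in which C8 now bears three carbons and one hydrogen and C2 has become a methyl group.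

Gas phase, electronic energies, barriers from the separated molecules; the geometries come from B3LYP-D3(BJ)/def2-SVP. -7.8 kcal/mol: by so much this step's barrier moves from B3LYP/def2-SVP, 82.4 kcal/mol, to B3LYP-D3(BJ)/def2-SVP, 74.6 kcal/mol. In its class, 68 steps computed alike, the same change comes to -6.6 kcal/mol in the median and to between -8.1 kcal/mol and -5.6 kcal/mol in eight of ten: this step lies inside that span. A next step of this class computed alike: its barrier at B3LYP/def2-SVP plus the class's median, give or take 1.5 kcal/mol, is what to expect at B3LYP-D3(BJ)/def2-SVP: it held in eight of ten or more of these steps. For this step too the sum came within the allowance: 75.8 kcal/mol, 1.2 kcal/mol from its barrier at B3LYP-D3(BJ)/def2-SVP; taken as it is, the barrier at B3LYP/def2-SVP misses that at B3LYP-D3(BJ)/def2-SVP by 7.8 kcal/mol; this step is itself among the 68 steps counted.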